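How high is the barrier when `O=[C:9]=[CH:4]F` meets `CCC[CH:2]=[O:7]`, and how much does that number depend on the level of theory?

Start with the bonds. Two new bonds have to be made. C4-C2 forms between the fluorine-bearing carbon of `O=[C:9]=[CH:4]F` and the carbonyl carbon of `CCC[CH:2]=[O:7]`, and C9-O7 forms between the other carbon of `O=[C:9]=[CH:4]F` and the carbonyl oxygen of `CCC[CH:2]=[O:7]`. In the same step, C4-C9 drops to a single bond and C2-O7 drops to a single bond. With labels on the reacting atoms, the reaction reads `O=[C:9]=[CH:4]F.CCC[CH:2]=[O:7]>>CCC[C@@H:2]1[C@H:4](F)[C:9](=O)[O:7]1`. The product `CCC[C@H]1OC(=O)[C@H]1F` is a four-membered ring of three carbons and one oxygen: one ring carbon carries the fluorine, its neighbour carries the propyl chain, and the third ring carbon carries the carbonyl oxygen.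

The saddle point of this step and the minima on both sides were optimised at B3LYP-D3(BJ)/def2-SVP. Every other level here is a single point on those geometries. Three questions are open. How high is the saddle point at that level? What do the single points give? By how much does each of them differ from the geometry's own level?

One convention comes in here: energies are given in electronic energy at B3LYP-D3(BJ)/def2-SVP in the gas phase, unless something else is named, and a barrier is counted from the separated molecules. For this step the calculation finds an 8.8 kcal/mol barrier in electronic energy above the separated molecules at B3LYP-D3(BJ)/def2-SVP in the gas phase. The first single point keeps the B3LYP-D3(BJ) name, swaps the basis set and gives a 7.1 kcal/mol barrier in electronic energy above the separated molecules at B3LYP-D3(BJ)/6-31G(d)//B3LYP-D3(BJ)/def2-SVP in the gas phase. The second single point changes both parts of the level name and gives a 14.0 kcal/mol barrier in electronic energy above the separated molecules at ωB97X-D/6-311+G(d,p)//B3LYP-D3(BJ)/def2-SVP in the gas phase.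

Now the far end of the step, the relaxed product set against the starting molecules. For forming `CCC[C@H]1OC(=O)[C@H]1F` the calculation arrives at a reaction energy in electronic energy between the separate, relaxed molecules of the two sides at B3LYP-D3(BJ)/def2-SVP in the gas phase that comes to -44.5 kcal/mol. The first single point returns a reaction energy in electronic energy between the separate, relaxed molecules of the two sides at B3LYP-D3(BJ)/6-31G(d)//B3LYP-D3(BJ)/def2-SVP in the gas phase that comes to -45.8 kcal/mol. The second single point returns a reaction energy in electronic energy between the separate, relaxed molecules of the two sides at ωB97X-D/6-311+G(d,p)//B3LYP-D3(BJ)/def2-SVP in the gas phase that comes to -44.4 kcal/mol.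

That leaves the differences in the barrier, taken in the same order. Going from B3LYP-D3(BJ)/def2-SVP to B3LYP-D3(BJ)/6-31G(d)//B3LYP-D3(BJ)/def2-SVP, in electronic energy in the gas phase, lowers the barrier, counted from the separated molecules, by 1.8 kcal/mol. For the second single point, going from B3LYP-D3(BJ)/def2-SVP to ωB97X-D/6-311+G(d,p)//B3LYP-D3(BJ)/def2-SVP, in electronic energy in the gas phase, raises the barrier, counted from the separated molecules, by 5.2 kcal/mol.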